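`C[O:6][C:8]Cl.CC(C)[SiH:7](C)C`

Both reactions start from the same partner, `C[O:6][C:8]Cl`, whose C8 carries a methoxy group and a chlorine atom and ends up bonded to silicon and hydrogen as well. In both, the other partner is a silane with two methyl groups and a hydrogen on Si7, and the bond changes as drawn are identical: C8-Si7 forms, C8-H7 forms and Si7-H7 breaks, all in the same step. One reaction is drawn as `C[O:6][C:8]Cl.CC(C)[SiH:7](C)C>>CC(C)[Si:7](C)(C)[C@@H:8](Cl)[O:6]C`, the other as `C[O:6][C:8]Cl.C[SiH:7](C)c1cccc(F)c1>>C[O:6][C@@H:8](Cl)[Si:7](C)(C)c1cccc(F)c1`.

A single group differs, the third one on Si7: isopropyl in `CC(C)[SiH](C)C` and 3-fluorophenyl in `C[SiH](C)c1cccc(F)c1`. That group stands directly on a reacting atom, one that gains a bond to carbon and gives up its bond to hydrogen. What does the exchange do to the barrier? How do the bonds at the transition state compare, and where does the step end?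

Here the level is ωB97M-V/def2-TZVP//B3LYP-D3(BJ)/def2-SVP in the gas phase, energies are told in electronic energy and a barrier is measured from the separated molecules, save where something else is named. On the question of the barrier, from the isopropyl member to the 3-fluorophenyl member the barrier in electronic energy above the separated molecules at ωB97M-V/def2-TZVP//B3LYP-D3(BJ)/def2-SVP in the gas phase goes down by 1.2 kcal/mol, from 8.4 kcal/mol to 7.2 kcal/mol.

Now the two saddle points, one bond at a time. The varied group sits on Si7, and the bond to ask about now is C8-Si7, the new bond at that atom. How long is it in each structure? In the calculation, C8-Si7 at the transition state of the 3-fluorophenyl member, 2.15 Å, is shorter than that bond at the transition state of the isopropyl member, 2.19 Å.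

Then comes C8-H7, the new bond at the carbon. The optimised structures have a C8-H7 distance of 1.74 Å at the transition state of the isopropyl member, beside a C8-H7 distance of 1.77 Å at the transition state of the 3-fluorophenyl member.

How far has each bond come? The bond orders are of Wiberg's kind, in the IAO basis, at B3LYP-D3(BJ)/def2-SVP. Across the pair, the two members are about the same in the Si7-H7 distance, the share of its change in bond order that C8-Si7 has made, the share of its change in bond order that C8-H7 has made and the share of its change in bond order that Si7-H7 has made, all at the transition state.

Inside each structure, the bonds can also be set against one another. At the transition state of the isopropyl member, C8-H7 is less advanced than C8-Si7, and at the transition state of the isopropyl member, Si7-H7 and C8-H7 are about equally far along. At the transition state of the 3-fluorophenyl member, C8-H7 is less advanced than C8-Si7, and at the transition state of the 3-fluorophenyl member, Si7-H7 and C8-H7 are about equally far along. Of the bond that silicon makes to carbon and the bond that it gives up to hydrogen, C8-Si7 is further along than Si7-H7 at the transition state of the 3-fluorophenyl member.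

Where on the path do the saddle points stand? In the calculation, the transition state is central in both members.

And where does the step end? For the two products, the reaction energy in electronic energy between the separate, relaxed molecules of the two sides at ωB97M-V/def2-TZVP//B3LYP-D3(BJ)/def2-SVP in the gas phase for the isopropyl member, -63.6 kcal/mol, and that for the 3-fluorophenyl member, -63.7 kcal/mol, are about the same.

One further comparison concerns the barrier itself: the barrier in electronic energy above the separated molecules at B3LYP-D3(BJ)/def2-SVP in the gas phase for the isopropyl member, 5.7 kcal/mol, and that for the 3-fluorophenyl member, 4.8 kcal/mol, are about the same.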